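The drawing comes first, with its groups on and next to the reacting atoms: `[H]/N=[CH:3]/[N:9](C)/[C:7](N)=[N:1]/[H]>>[H]/N=[CH:3]/[NH:1]/[C:7](N)=[N:9]/C`. Sorted by what happens to the bonds, this step stands with steps that start from one molecule, from a public data set, recomputed at one level, in which likewise a carbon-nitrogen bond forms, a carbon-nitrogen bond breaks, a carbon-nitrogen single bond becomes a double bond and a carbon-nitrogen double bond becomes a single bond. The sorting looks at the changing bonds and at which of them share an atom, at nothing beyond in the molecule; the members hold up to 9 non-hydrogen atoms.

The reactant is an open chain with no ring in it. At its centre stands N9, a nitrogen with three carbons on it: a methyl group, C3 and C7. C3 bears one hydrogen and has a double bond to an imine nitrogen, which carries a hydrogen of its own. C7 bears an amino group, has a single bond to N9 and a double bond to N1, and so has three nitrogens around it. N1 stands at the end of the chain and carries one hydrogen. Both N1 and N9 are joined to C7, and C3 is joined to N9, so C3 and N1 stand three bonds apart in the reactant.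

In this step the new bond C3-N1 forms and N9-C3 breaks. N9-C7 rises to a double bond, and C7-N1 drops to a single bond. At the saddle point the reacting atoms C3, N1, C7 and N9 form a ring of four atoms. The product is an open chain again: N1 now bears C3, C7 and one hydrogen, and N9 bears C7 and the methyl group.

In this class one molecule passes through the saddle point; level, geometries and harmonic frequencies: B3LYP-D3(BJ)/def2-SVP; an ideal gas, 298.15 K, 1 atm; barriers count from the minimum at the reactant end of the path. A free energy of activation holds more than the electronic barrier: the changes in zero-point energy and thermal enthalpy, and the entropy change times minus the temperature. This step's barrier: 52.6 kcal/mol in electronic energy, 49.4 kcal/mol in free energy; the correction is -3.2 kcal/mol. Taken alone the entropy term amounts to -0.7 kcal/mol; with one molecule, translation is kept and rotation nearly so, and what changes is vibration. Among 76 steps of this class the correction runs from -3.2 kcal/mol to -0.7 kcal/mol in four cases of five, with -1.8 kcal/mol as its median; the step told here lies at the lower end of that range. A margin of 1.4 kcal/mol around the electronic barrier less 1.8 kcal/mol took in at least four in five of these steps: keep it for a further step. Here: 52.6 kcal/mol less 1.8 kcal/mol leaves 50.8 kcal/mol, against 49.4 kcal/mol computed: 1.4 kcal/mol apart, inside the margin.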